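`CC(C)O[C@H:8]1[CH:2]=[C:9](C(F)(F)F)[O:3]1>>CC(C)O/[CH:8]=[CH:2]/[C:9](C(F)(F)F)=[O:3]`

`FC(F)(F)[C:9]1=[CH:2][C@@H:8](C2CC2)[O:3]1>>FC(F)(F)[C:9](/[CH:2]=[CH:8]/C1CC1)=[O:3]`

As drawn, from left to right, either reaction is a four-electron ring opening of a 2H-oxete.

The one change between the two structures is the group on C8: an isopropoxy group, bound through its oxygen, in the isopropoxy member, and a cyclopropyl ring, bound through one of its carbons, in the cyclopropyl member. The rest of the two drawings is identical. Each reactant is a four-membered ring of one oxygen and three carbons, with one double bond in the ring. Going round by label, O3 is bonded to C8, C8 to C2, C2 to C9, and C9 back to O3, and the ring double bond joins C2 and C9. C8 carries one hydrogen and the changed group, C2 carries one hydrogen, and C9 carries a trifluoromethyl group. In both reactions O3-C8 breaks and the ring opens. C2-C8 rises to a double bond, C9-C2 drops to a single bond, and O3-C9 rises to a double bond. The changed group sits directly on C8, one end of the bond that breaks. Each product is an open-chain trifluoromethyl ketone, with O3 as the ketone oxygen on C9 and a carbon-carbon double bond, drawn trans, between C2 and C8. The changed group stays on C8.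

All barriers here are electronic energies in the gas phase; both levels are asked on one set of geometries, optimised at B3LYP-D3(BJ)/def2-SVP; either member's barrier starts from the reactant at its lowest located minimum; which barrier is the lower is said only for gaps over 1.0 kcal/mol.

The isopropoxy member comes to a barrier of 11.2 kcal/mol at M06-2X/def2-TZVP, the cyclopropyl member to one of 22.4 kcal/mol, a gap of 11.2 kcal/mol with the isopropoxy member as the lower.

The isopropoxy member's barrier stands at 9.4 kcal/mol and the cyclopropyl member's at 20.4 kcal/mol at ωB97M-V/def2-TZVP; the gap is 11.0 kcal/mol, and the lower barrier is the isopropoxy member's.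

Set against M06-2X/def2-TZVP, ωB97M-V/def2-TZVP moves the isopropoxy member's barrier by -1.8 kcal/mol and the cyclopropyl member's by -2.0 kcal/mol; with its sign, as the cyclopropyl member's barrier less the isopropoxy member's, the gap reads +11.2 kcal/mol and then +11.0 kcal/mol: a move of 0.2 kcal/mol.

Over 368 counted pairs, made of 264 reactions of this class, by size, the median move is 2.6 kcal/mol for a barrier and 0.2 kcal/mol for a gap, and eight gaps of ten move by 0.4 kcal/mol or less; the order that is called at M06-2X/def2-TZVP, in 296 pairs, stands at ωB97M-V/def2-TZVP in 288, is turned round in none and is too close to call in 8; this pair is one of those counted.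

If a further pair of this class is in question, the gap at ωB97M-V/def2-TZVP is estimated as the gap at M06-2X/def2-TZVP, plus or minus 0.4 kcal/mol in eight cases of ten; a barrier by itself moves by 2.6 kcal/mol in the median, at least twice as far as a gap (0.2 kcal/mol); the 0.4 kcal/mol comes from the spread of the gaps' moves and holds nothing of the error of either level.

This pair's own move of the gap, 0.2 kcal/mol, lies within the 0.4 kcal/mol of eight in ten; and the order stands: the lower barrier is the isopropoxy member's at M06-2X/def2-TZVP and at ωB97M-V/def2-TZVP.

How often such an estimate holds was counted on some computed cases of the class; for further cases it may hold less often.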